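`CC/[N:4]=[CH:6]/[C:3](C(=O)OC)=[N+:9]=[N-:2]`

Bonds first: what has to happen to N4-N2, N4-C6 and C6-C3 in `CC/[N:4]=[CH:6]/[C:3](C(=O)OC)=[N+:9]=[N-:2]>>CC[n:4]1[cH:6][c:3](C(=O)OC)[n:9][n:2]1`? The step drawn here, read from left to right, is a ring closure of an alpha-diazoimine to a 1,2,3-triazole. On the left you have an open chain. N4 carries an ethyl group and is double-bonded to C6, which carries one hydrogen and is joined by a single bond to C3. C3 bears the methyl ester and the diazo group, with N9 as its middle nitrogen, formally positive, and N2 at its end, formally negative. On the right you have a neutral five-membered ring of N4, C6, C3, N9 and N2. What is new? The N4-N2 bond, which joins the imine nitrogen to the end of the diazo group. What is gone? No link between two atoms is lost. Write the ring with localised bonds, and you see N4-C6 and C3-N9 each drop to a single bond while C6-C3 rises to a double bond. And what sits at the new bond? On one side stands N4, with the ethyl group and C6 as its other two neighbours; on the other stands N2, which has N9 as its one other neighbour and bears no substituent. Both levels are run on one set of geometries, from B3LYP-D3(BJ)/def2-SVP; electronic energies in the gas phase are used throughout; reaction energies are differences between the reactant and the product, each at its lowest located minimum. This step's reaction energy is -19.9 kcal/mol at M06-2X/def2-TZVP and -22.2 kcal/mol at ωB97M-V/def2-TZVP: the reaction energy shifts by -2.3 kcal/mol. Within the class, over 92 counted steps, shifts run from -2.9 kcal/mol to -1.8 kcal/mol in eight cases of ten, with a median of -2.4 kcal/mol; this step is among those counted and lies inside that span. For a further step in this class, the class's rule gives its reaction energy at ωB97M-V/def2-TZVP as the one at M06-2X/def2-TZVP less 2.4 kcal/mol, with a margin of 0.6 kcal/mol, that span's farthest reach from its median; the margin is on the shift between the two levels alone, not on how accurate either level is. This step by the rule: -19.9 kcal/mol less 2.4 kcal/mol comes to -22.3 kcal/mol; at ωB97M-V/def2-TZVP the calculation gives -22.2 kcal/mol; 0.1 kcal/mol apart, inside the margin.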